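`CNC(=O)[C@@H:1]([CH:3]=[CH2:5])[O:9][C:7](N(C)C)=[CH2:2]`

A: Start with the reactant as drawn. C1 carries an amide group with a methyl on nitrogen, the vinyl unit C3-C5 and the ether oxygen O9. O9 joins C1 to C7, and C7 bears a dimethylamino group and the methylene end C2.

B: And the step as drawn?

A: `CNC(=O)[C@@H:1]([CH:3]=[CH2:5])[O:9][C:7](N(C)C)=[CH2:2]>>CNC(=O)/[CH:1]=[CH:3]\[CH2:5][CH2:2][C:7](N(C)C)=[O:9]`

B: C2-C5 forms and O9-C1 breaks. C7-O9 and C1-C3 rise to double bonds, while C2-C7 and C3-C5 drop to single bonds.

A: As drawn, from left to right, this step is a Claisen-type [3,3]-sigmatropic rearrangement of an allyl vinyl or allyl aryl ether, sulfide or amine.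

B: The reacting atoms form a ring of six atoms, a boat at the saddle point. What would one expect from the structures?

A: The forecaster reasoned that the nitrogen lone pair on C7 would make C2 nucleophilic. It expected easy C2-C5 formation and a low intrinsic barrier. It reasoned that the boat would pay a penalty over the chair through eclipsing.

B: And the driving force?

A: The forecaster expected a favourable swap of a carbon-carbon double bond and a carbon-oxygen single bond for a carbon-oxygen double bond and a carbon-carbon single bond. It expected the new amide and the conjugated C1-C3 double bond to add to that. The cis double bond should cost a little.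

B: Now the calculation. How high is the barrier?

A: What follows is electronic energy at ωB97M-V/def2-TZVP on geometries from B3LYP-D3(BJ)/def2-SVP in the gas phase, with each barrier counted from the reactant at its lowest located minimum, wherever nothing else is named. The calculation finds a barrier of 27.7 kcal/mol at ωB97M-V/def2-TZVP//B3LYP-D3(BJ)/def2-SVP in the gas phase, in electronic energy, above the reactant at its lowest located minimum. The blind forecast of 28.0 kcal/mol for the barrier in electronic energy above the reactant at its lowest located minimum at ωB97M-V/def2-TZVP//B3LYP-D3(BJ)/def2-SVP in the gas phase turned out 0.3 kcal/mol too high, which counts as a hit.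

B: And the next correction?

A: That gives a barrier of 26.5 kcal/mol at ωB97M-V/def2-TZVP//B3LYP-D3(BJ)/def2-SVP in the gas phase, in electronic energy with zero-point energy, above the reactant at its lowest located minimum.

B: Enthalpy?

A: Enthalpy brings a barrier of 26.3 kcal/mol at ωB97M-V/def2-TZVP//B3LYP-D3(BJ)/def2-SVP in the gas phase, in enthalpy, above the reactant at its lowest located minimum.

B: And free energy?

A: Here we have a barrier of 26.7 kcal/mol at ωB97M-V/def2-TZVP//B3LYP-D3(BJ)/def2-SVP in the gas phase, in free energy (harmonic, 1 atm), above the reactant at its lowest located minimum.

B: What does a standard state do?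

A: The standard state of a free energy for a dissolved species fixes the concentration to which every species is referred. On that footing we have a barrier of 26.7 kcal/mol at ωB97M-V/def2-TZVP//B3LYP-D3(BJ)/def2-SVP in the gas phase, in free energy (harmonic, 1 M), above the reactant at its lowest located minimum.

B: Same geometries, other levels?

A: Side by side, the barrier in electronic energy above the reactant at its lowest located minimum in the gas phase, always with the saddle point and the minima on both sides as optimised at B3LYP-D3(BJ)/def2-SVP, comes to 20.8 kcal/mol at B3LYP-D3(BJ)/def2-SVP, 19.7 kcal/mol at B3LYP-D3(BJ)/6-31G(d), 28.3 kcal/mol at M06-2X/6-311+G(d,p), 29.0 kcal/mol at M06-2X/def2-TZVP and 27.7 kcal/mol at ωB97M-V/def2-TZVP.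

B: Continuum solvent?

A: Going from the gas phase to the SMD (solvation model based on density) continuum model of acetonitrile at B3LYP-D3(BJ)/def2-SVP, in electronic energy, moves the barrier, counted from the reactant at its lowest located minimum, by 0.9 kcal/mol: the two values count as about the same.

B: Where does the step lead?

A: The step shows a -36.5 kcal/mol reaction energy at ωB97M-V/def2-TZVP//B3LYP-D3(BJ)/def2-SVP in the gas phase, in electronic energy, between the reactant and the product, each at its lowest located minimum. The blind forecast of -22.0 kcal/mol for the reaction energy in electronic energy between the reactant and the product, each at its lowest located minimum at ωB97M-V/def2-TZVP//B3LYP-D3(BJ)/def2-SVP in the gas phase turned out 14.5 kcal/mol too high. The path gives a -32.7 kcal/mol reaction energy at ωB97M-V/def2-TZVP//B3LYP-D3(BJ)/def2-SVP in the gas phase, in electronic energy, between the minima at the two ends of the path.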